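Two molecules meet here. One is `C/[CH:6]=[N:3]/C`, an imine whose nitrogen N3 carries a methyl group and whose carbon C6 carries a methyl group and a hydrogen. The other is `[H]/N=[CH:2]\[CH2:9][OH:1]`, an imine with a hydrogen on its nitrogen; its carbon C2 is joined to the methylene carbon C9, and C9 bears the hydroxyl group made of O1 and H1.

Which bonds have to change? The labelled reaction is `C/[N:3]=[CH:6]/C.[H]/N=[CH:2]\[CH2:9][OH:1]>>[O:1]=[CH2:9].[H]/N=[CH:2]\[N:3](C)[CH2:6]C`. C2-N3 forms and H1-C6 forms. O1-H1 breaks and C9-C2 breaks. C9 and O1 leave as `[CH2:9]=[O:1]`, and the rest becomes `[H]/N=[CH:2]\[N:3](C)[CH2:6]C`. The reacting atoms O1, H1, C6, N3, C2 and C9 make up a ring of six atoms at the transition state.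

What would one expect from the structures alone? The forecaster reasoned that N3 would act as the nucleophile toward the imine carbon C2, so that this attack should be the opening event. It reasoned that the new centre would then pull electron density out of the bond between C9 and C2 and would make the hydroxyl hydrogen easier to give up. The hydrogen shift and the carbon-carbon cleavage were expected to come afterwards, so the forecaster pictured two stages through a single transition state. The forecaster judged that the saddle point would be central on the path. The forecaster thought that breaking a carbon-carbon bond and placing a hydrogen on carbon would cost energy, and it reasoned that the cyclic arrangement and the amidine product should keep that cost in check.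

Two conventions are needed for the walk along the path. On energies, barriers are counted from the complex of the two partners; unless something else is named they are given in electronic energy, in the gas phase, at B3LYP-D3(BJ)/def2-SVP. On bonding, by bond order is meant the Wiberg bond order in the IAO basis, by charge the IAO charge.

Where do the four bonds stand at the reactant end of the stretch? In the calculation, 1% into the stretch of the path in which the bonds change, the electronic energy at B3LYP-D3(BJ)/def2-SVP in the gas phase stands at 44.5 kcal/mol above the complex of the two partners; H1-C6 is 2.09 Å long (bond order 0.03), C2-N3 is 1.88 Å long (0.32), O1-H1 is 0.97 Å long (0.84), C9-C2 is 1.58 Å long (0.92).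

How high is the top of the path? The saddle point stands for a barrier in electronic energy above the complex of the two partners at B3LYP-D3(BJ)/def2-SVP in the gas phase that comes to 67.6 kcal/mol. With the second functional on the same geometry the calculation yields a barrier in electronic energy above the complex of the two partners at ωB97M-V/def2-TZVP//B3LYP-D3(BJ)/def2-SVP in the gas phase that comes to 75.6 kcal/mol. Set against that height, the blind forecast of 34.0 kcal/mol for the barrier in electronic energy above the complex of the two partners at B3LYP-D3(BJ)/def2-SVP in the gas phase came out 33.6 kcal/mol too low.

Where on the stretch does this top lie? By the computed path, the transition state comes at 48% of the stretch of the path in which the bonds change. The blind forecast that the transition state would be central does not hold: judged by how far the bond changes have come, the transition state is early.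

In which sequence do the bonds change? For the new bond to nitrogen, C2-N3 reaches half of its change at 24% of the stretch of the path in which the bonds change. For the carbon-carbon bond, C9-C2 reaches half of its change at 46% of that stretch. Along the path O1-H1 lags behind C9-C2. Concerning nitrogen attack and hydroxyl cleavage, the blind forecast that C2-N3 would change before O1-H1 along the path holds: along the path O1-H1 lags behind C2-N3.

Does the path fall into separate parts? As to its shape, the forecast that the path would run in two stages does not hold: along the path the bonds change in one stage.

What remains is the product end, where formaldehyde and the amidine are to be looked for in the same four bonds: 98% into the stretch of the path in which the bonds change, the electronic energy at B3LYP-D3(BJ)/def2-SVP in the gas phase stands at 20.6 kcal/mol above the complex of the two partners; H1-C6 is 1.11 Å long (bond order 0.88), C2-N3 is 1.39 Å long (1.15), O1-H1 is 1.78 Å long (0.05), C9-C2 is 2.42 Å long (0.05).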